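How far along its path does the saddle point of this step lie, and where does that stand among other steps of its kind?

Let us begin with the ring of atoms in which the bonds change, and for that we need the reaction as drawn: `CC(=O)O[C@@:5](C)([CH2:7][CH:1]=[CH2:4])[CH:9]=[CH2:6]>>CC(=O)O/[C:5](C)=[CH:9]\[CH2:6][CH2:4][CH:1]=[CH2:7]`.

The step drawn here, read from left to right, is a Cope rearrangement.

Now go round that ring with the labels in hand. At the saddle point the reacting atoms form a ring of six atoms, a chair, and they run in this order: C5, C7, C1, C4, C6, C9, and from C9 back to C5.

Take the reactant next. It is an open chain, and C5 is its branching point: this carbon carries four different groups, namely an acetoxy group through its oxygen, a methyl group, the methylene carbon C7 and the alkene carbon C9. From C7 the chain goes on to C1, which is doubly bonded to the methylene end C4. C9 is doubly bonded to the other methylene end, C6.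

What happens to the bonds can be read off by comparing the two sides. One bond forms and one breaks. C4-C6 forms, joining the two methylene ends. C7-C5 breaks, at the carbon that bears the acetoxy and methyl groups. The two double bonds move along the chain: C4-C1 drops to a single bond, C9-C6 drops to a single bond, C1-C7 rises to a double bond, and C5-C9 rises to a double bond.

As for what the reacting atoms bear, C5 alone among the six carries groups other than hydrogen. C7, C4 and C6 each have two hydrogens, and C1 and C9 have one each.

The product is again an open chain. C7 is now a methylene end, doubly bonded to C1, and C4 and C6 stand side by side as two methylene groups in the middle of the chain. The acetoxy oxygen and the methyl group stay on C5, which is now an alkene carbon, and as drawn that oxygen and C6 stand on the same side of the double bond to C9.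

Counted from the minimum at the reactant end of the path, the energies are electronic, at B3LYP-D3(BJ)/def2-SVP in the gas phase; how far a bond has come is measured by the share made of its change in Wiberg bond order from end to end of the path.

The barrier comes to 30.8 kcal/mol, the reaction energy to -4.1 kcal/mol.

At the saddle point C4-C6 measures 2.14 Å (bond order 0.43) and C7-C5 measures 2.11 Å (bond order 0.44).

49%: so far, on the mean, the two forming and breaking bonds have come at the saddle point; over 509 steps of the class, computed alike, the median is 49%, and the middle eight tenths run from 47% to 53%: this step lies inside that span.

Up to a reaction energy of -2.0 kcal/mol, their median, these steps make up the half with the lower reaction energies, with saddle points at a median of 48%; the other half at 50%: in this class the bonds have come less far at the saddle points of the steps with the lower reaction energies; this step is of the half with the lower reaction energies.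

Its class beside two others computed alike, in the order of their median reaction energies; each gives that median and the median of how far the bonds have come at the saddle points: 223 steps of the kind a 1,3-dipolar cycloaddition of a nitrone to an alkyne: -43.3 kcal/mol, 31%; 162 steps of the kind a [3,3]-sigmatropic rearrangement of an allylic cyanate or thiocyanate to an isocyanate or isothiocyanate: -29.8 kcal/mol, 38%; this step's own class, 509 steps: -2.0 kcal/mol, 49%.

On a next step of this step's class allow for 4 points to either side of the class's median: eight of ten or more of its steps lie within that; less far the lower that next step's reaction energy. B3LYP-D3(BJ)/def2-SVP puts this step's barrier too low: on the same geometries ωB97M-V/def2-TZVP gives 38.0 kcal/mol.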